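A: Start with the chain as drawn, `[NH2:3][O:4][NH:7][CH3:1]`. A methyl group, C1, sits on nitrogen N7. N7 is bonded to oxygen O4, and O4 carries the terminal amino nitrogen N3, which bears H3. Both nitrogens flank the same oxygen.

B: And the products?

A: Methane, `[CH4:1]`, and a three-atom fragment, `[H]/[N:7]=[O+:4]\[NH-:3]`, drawn with a positive charge on O4 and a negative one on N3. Reading the two sides against each other: N3-H3 breaks, C1-N7 breaks, and C1-H3 forms. The reacting atoms H3, N3, O4, N7 and C1 make a ring of five atoms at the transition state.

B: What would one expect from the drawings alone?

A: A forecaster who saw only the structures reasoned that the methyl carbon would have to take on carbanion character as its bond to nitrogen stretched. It reasoned that only then would the carbon be basic enough to pull the proton off N3. So the forecaster expected a staged path, with the loosening of N3-H3 coming before C1-H3 forms in earnest.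

B: And where did it put the saddle point?

A: The forecaster thought that neither charge of the fragment would be stabilised, so the products should lie high. From that it expected a transition state looking like the products. For the same cause it expected a very demanding climb.

B: Then walk the path. Conventions before anything else.

A: For the energies, what follows is electronic energy at B3LYP-D3(BJ)/def2-SVP in the gas phase wherever nothing else is named, with each barrier counted from the minimum at the reactant end of the path. For the bonds, by bond order is meant the Wiberg bond order in the IAO basis.

B: Where do the three bonds stand at the reactant end of the stretch?

A: Look at the methyl carbon and at H3 on its nitrogen: 2% into the stretch of the path in which the bonds change, the electronic energy at B3LYP-D3(BJ)/def2-SVP in the gas phase stands at 34.5 kcal/mol above the minimum at the reactant end of the path; C1-H3 is 2.05 Å long (bond order 0.02), N3-H3 is 1.02 Å long (0.90), C1-N7 is 1.85 Å long (0.91).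

B: Next I would look for the top. Where does it lie?

A: In the calculation, the transition state lies at 59% of the stretch of the path in which the bonds change. There, C1-N7 is further along than N3-H3 at the transition state.

B: Give me a marker for each bond on the way across.

A: For the bond from carbon to nitrogen, C1-N7 reaches half of its change at 55% of the stretch of the path in which the bonds change. For the hydrogen's old partner, N3-H3 reaches half of its change at 61% of that stretch, and for its new one, C1-H3 reaches half of its change at 61% of that stretch.

B: How does that leave the question of stages?

A: The blind forecast that the path would run in two stages does not hold: along the path the bonds change in one stage.

B: The sequence of the two bonds to hydrogen?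

A: On that point, the forecast that N3-H3 would change before C1-H3 along the path stays open: the calculation does not settle it.

B: And the character of the saddle point?

A: As to its position, the forecast that the transition state would be late does not hold: judged by how far the bond changes have come, the transition state is central.

B: Now the far end. What is there to look at in methane and the fragment it leaves?

A: Check H3 against both its partners and the distance from C1 to N7: 98% into the stretch of the path in which the bonds change, the electronic energy at B3LYP-D3(BJ)/def2-SVP in the gas phase stands at 50.8 kcal/mol above the minimum at the reactant end of the path; C1-H3 is 1.10 Å long (bond order 0.90), N3-H3 is 1.85 Å long (0.07), C1-N7 is 2.66 Å long (0.04).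

B: How high is the top itself?

A: The path's own level yields a 75.5 kcal/mol barrier in electronic energy above the minimum at the reactant end of the path at B3LYP-D3(BJ)/def2-SVP in the gas phase. Single points on the same geometries yield an 83.2 kcal/mol barrier in electronic energy above the minimum at the reactant end of the path at ωB97M-V/def2-TZVP//B3LYP-D3(BJ)/def2-SVP in the gas phase.

B: Which closes the account of the height.

A: Concerning the height, the blind forecast of 52.0 kcal/mol for the barrier in electronic energy above the minimum at the reactant end of the path at B3LYP-D3(BJ)/def2-SVP in the gas phase came out 23.5 kcal/mol too low.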